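Peracid step, notes for later. Start with the drawing: `Cc1ccc[n:5]c1.CC(C)[C:1](=[O:2])[O:7][OH:4]>>Cc1ccc[n+:5]([O-:4])c1.CC(C)[C:1]([OH:2])=[O:7]`. On the left, N5 is the nitrogen of a six-membered ring and carries no hydrogen. One ring carbon lies between N5 and the carbon that bears the methyl group. In the other molecule, C1 bears an isopropyl group, is double-bonded to O2 and single-bonded to O7. O7 is joined to O4, and O4 carries H4.

The step drawn here, read from left to right, is an oxidation of a pyridine at nitrogen to its N-oxide by a peracid.

Now compare the two sides atom by atom. N5-O4 forms and O4-O7 breaks, so O4 has changed partners. O4-H4 breaks and H4-O2 forms, so the hydrogen ends up on O2, the atom drawn as the double-bonded oxygen on the left. Two bonds form and two break. In the drawn acid, C1-O2 drops to a single bond and O7-C1 rises to a double bond. On the ring side, N5 now has a positive formal charge and O4 a negative one.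

The saddle point and the minima on both sides were optimised at B3LYP-D3(BJ)/def2-SVP in gas phase. Every other level here is a single point on those geometries. How high is the barrier, and how far does the number differ from one level to the next? What reaction energy stands beside it at each level? Unless something else is named, barriers are counted from the separated molecules and given in electronic energy, in the gas phase, at B3LYP-D3(BJ)/def2-SVP.

The reference pair comes from the optimisation level itself. For the saddle point, the calculation has a barrier of 11.5 kcal/mol at B3LYP-D3(BJ)/def2-SVP in the gas phase, in electronic energy, above the separated molecules. For the two ends of the step it has a reaction energy of -26.0 kcal/mol at B3LYP-D3(BJ)/def2-SVP in the gas phase, in electronic energy, between the separate, relaxed molecules of the two sides.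

Next comes ωB97X-D/def2-SVP, the level that shares its basis set with the reference. Its single point on the saddle point yields a barrier of 19.9 kcal/mol at ωB97X-D/def2-SVP//B3LYP-D3(BJ)/def2-SVP in the gas phase, in electronic energy, above the separated molecules. For the two ends of the step, the same level yields a reaction energy of -26.3 kcal/mol at ωB97X-D/def2-SVP//B3LYP-D3(BJ)/def2-SVP in the gas phase, in electronic energy, between the separate, relaxed molecules of the two sides. With B3LYP-D3(BJ)/def2-SVP as the reference, ωB97X-D/def2-SVP//B3LYP-D3(BJ)/def2-SVP gives a barrier, counted from the separated molecules, that is 8.4 kcal/mol higher, in electronic energy in the gas phase.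

Then another single point, with a different name on both counts: here the saddle point stands at a barrier of 17.0 kcal/mol at PBE0-D3(BJ)/def2-TZVP//B3LYP-D3(BJ)/def2-SVP in the gas phase, in electronic energy, above the separated molecules. Its figure for the whole step is a reaction energy of -26.3 kcal/mol at PBE0-D3(BJ)/def2-TZVP//B3LYP-D3(BJ)/def2-SVP in the gas phase, in electronic energy, between the separate, relaxed molecules of the two sides. With B3LYP-D3(BJ)/def2-SVP as the reference, PBE0-D3(BJ)/def2-TZVP//B3LYP-D3(BJ)/def2-SVP gives a barrier, counted from the separated molecules, that is 5.5 kcal/mol higher, in electronic energy in the gas phase.

The remaining name on my list is M06-2X/6-31G(d). Its single point has a barrier of 24.6 kcal/mol at M06-2X/6-31G(d)//B3LYP-D3(BJ)/def2-SVP in the gas phase, in electronic energy, above the separated molecules. The ends of the step come out with a reaction energy of -21.8 kcal/mol at M06-2X/6-31G(d)//B3LYP-D3(BJ)/def2-SVP in the gas phase, in electronic energy, between the separate, relaxed molecules of the two sides. With B3LYP-D3(BJ)/def2-SVP as the reference, M06-2X/6-31G(d)//B3LYP-D3(BJ)/def2-SVP gives a barrier, counted from the separated molecules, that is 13.1 kcal/mol higher, in electronic energy in the gas phase.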